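Start with the bonds between the labelled atoms of `C[S@@:5]([CH2:4][C:3](c1ccccc1Cl)=[CH2:1])=[O:2]>>C[S:5][O:2][CH2:1][C:3](c1ccccc1Cl)=[CH2:4]`. C1-O2 forms. C4-S5 breaks. The step drawn here, read from left to right, is a [2,3]-sigmatropic rearrangement of an allylic sulfoxide or selenoxide (the Mislow-Evans type).

Both structures hold the same atoms and neither carries a formal charge, so one molecule simply rearranges and no second partner takes part. In the starting material, S5 is a sulfoxide sulfur. It carries a methyl group, the oxygen O2 and the methylene carbon C4, and it is drawn as a stereocentre with a defined configuration. C4 links S5 to the alkene carbon C3. C3 bears a chlorophenyl ring and is double-bonded to C1, a terminal methylene carbon with two hydrogens. On the benzene ring, the chlorine stands on the carbon next to the one joined to C3. That six-membered ring, its chlorine and the methyl group on sulfur are drawn the same on both sides, and none of their bonds is among those that change.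

The three carbons C1, C3 and C4 form the allyl unit. Sulfur is attached at C4, and its oxygen ends up on C1, the opposite end of that unit. C1-C3 drops to a single bond, C3-C4 rises to a double bond, and S5-O2 drops to a single bond. At the saddle point, the reacting atoms C1, C3, C4, S5 and O2 form a ring of five atoms.

The product is a sulfenate ester, drawn with no stereocentre. The new C1-O2 bond puts the oxygen on C1, S5 now bears the methyl group and O2, and C4 is the new terminal methylene carbon on C3.

On geometries from B3LYP-D3(BJ)/def2-SVP throughout: electronic energies in the gas phase, with barriers from the reactant at its lowest located minimum. This step's barrier is 13.1 kcal/mol at B3LYP-D3(BJ)/def2-SVP and 25.8 kcal/mol at ωB97M-V/def2-TZVP: it moves by +12.7 kcal/mol. Its class, 63 steps computed alike, has a median of +12.1 kcal/mol for that change, with eight of ten from +7.2 kcal/mol to +13.2 kcal/mol: this step lies inside that span. What to allow for on a next step of this class computed alike: 4.9 kcal/mol around the barrier at B3LYP-D3(BJ)/def2-SVP with the class's median added, as in eight of ten or more of these steps. For this step too the sum came within the allowance: 25.2 kcal/mol, 0.6 kcal/mol from its barrier at ωB97M-V/def2-TZVP; with nothing added the two barriers lie 12.7 kcal/mol apart; this step is itself among the 63 steps counted.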